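Only one bond is drawn as breaking in `CC(C)(C)O[C@H:7]1[CH:6]=[CH:2][C:9]1=O>>CC(C)(C)O/[CH:7]=[CH:6]/[CH:2]=[C:9]=O`, and that bond is C9-C7; no connection between separate atoms is drawn as new. As drawn, from left to right, this step is an electrocyclic ring opening of a cyclobutenone to a vinylketene. The drawn reactant is a four-membered carbon ring. C9 carries the carbonyl oxygen, and its ring neighbour C7 carries the tert-butoxy group, attached through oxygen, so the bond that breaks joins the carbonyl carbon to the carbon bearing that ether oxygen. The other changes are changes of bond type along the same chain of carbons. C2-C6, the ring double bond, drops to a single bond. C6-C7 rises to a double bond, and C9-C2 rises to a double bond.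

Several questions are open at this point. How far has C9-C7 stretched at the saddle point, and what has become of the three bonds that only change type? Do all four bonds move in a single sweep, or in separate parts of the path? Does charge gather on C7, the carbon with the oxygen substituent, or on C9? How high is the barrier, and where does the step end?

For the structures, by bond order is meant the Wiberg bond order in the IAO basis, by charge the IAO charge, at B3LYP-D3(BJ)/def2-SVP. The calculation shows C9-C7 measuring 1.58 Å at the reactant end of the path and C9-C7 measuring 2.08 Å at the transition state. How much of that bond remains at the saddle point? The optimised structure has a bond order of 0.41 for C9-C7, and C9-C7 has covered 56% of the way to its product bond order. The three bonds of the chain stand at a bond order of 1.34 for C9-C2, a bond order of 1.29 for C6-C7 and a bond order of 1.44 for C2-C6. Along the path the bonds change in one stage. As for the place of the saddle point between the two ends, this is a central transition state.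

The charges come next, atom by atom. The oxygen-bearing carbon appears as C7 with a charge of 0.04 e at the reactant end of the path and C7 with a charge of 0.00 e at the transition state. For the carbonyl carbon the pair is C9 with a charge of 0.35 e at the reactant end of the path and C9 with a charge of 0.34 e at the transition state.

The energy of the step remains. From here on, read every energy as electronic energy at ωB97X-D/def2-SVP on geometries from B3LYP-D3(BJ)/def2-SVP in the gas phase unless the sentence names something else, and every barrier as measured from the minimum at the reactant end of the path. The climb comes out as a 24.8 kcal/mol barrier above the minimum at the reactant end of the path, in electronic energy at ωB97X-D/def2-SVP//B3LYP-D3(BJ)/def2-SVP in the gas phase. The step ends with a reaction energy between the minima at the two ends of the path, in electronic energy at ωB97X-D/def2-SVP//B3LYP-D3(BJ)/def2-SVP in the gas phase that comes to -2.5 kcal/mol.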